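Question: which bonds change in the step `CC(C)(C)[C:3]1=[CH:7][C:5](C)(C)[S:1][CH:4]=[CH:6]1>>CC(C)(C)/[C:3]([CH:7]=[C:5](C)C)=[CH:6]/[CH:4]=[S:1]`, and how high is its barrier? Answer: in `C[C:5]1(C)[CH:7]=[C:3](C(C)(C)C)[CH:6]=[CH:4][S:1]1` the saturated ring carbon C5 bears two methyl groups and is bonded to S1 and C7, and C7 bears one hydrogen. S1 has C4 as its other ring neighbour, and C4 and C6 each bear one hydrogen. C3 bears a tert-butyl group and is bonded to C7 and C6, in a six-membered ring. The ring holds two carbon-carbon double bonds, C7-C3 and C6-C4. The step drawn here, read from left to right, is a six-electron ring opening of a 2H-thiopyran, in which the bond from sulfur to the saturated ring carbon breaks, to an open-chain thiocarbonyl compound with a cis middle double bond. S1-C5 breaks and the ring is lost. S1-C4 rises to a double bond: in the product `C[C:5](C)=[CH:7]/[C:3](=[CH:6]\[CH:4]=[S:1])C(C)(C)C`, S1 is a terminal sulfur on C4. C5-C7 rises to a double bond, and C5 now bears its two methyl groups at the end of the chain. C3-C6 rises to a double bond, and C7-C3 and C6-C4 each drop to a single bond. Counted from the reactant at its lowest located minimum: electronic energies, gas phase, geometries from B3LYP-D3(BJ)/def2-SVP throughout. Between B3LYP-D3(BJ)/def2-SVP and B3LYP-D3(BJ)/def2-TZVP this step's barrier moves by +0.3 kcal/mol: from 23.1 kcal/mol to 23.4 kcal/mol. That move has a median of +0.3 kcal/mol in its class (290 steps computed alike) and runs from +0.1 kcal/mol to +0.7 kcal/mol in eight of ten: this step lies inside that span. Little comes from the class's median move, +0.3 kcal/mol, so look to the allowance; the B3LYP-D3(BJ)/def2-TZVP barrier of a next step computed alike is estimated from its B3LYP-D3(BJ)/def2-SVP barrier by adding the class's median, and 0.4 kcal/mol is the allowance: for eight of ten or more of the counted steps the allowance was enough. Taken as it is, this step's barrier at B3LYP-D3(BJ)/def2-SVP misses the one at B3LYP-D3(BJ)/def2-TZVP by 0.3 kcal/mol; the median puts the sum at 23.4 kcal/mol, a distance of 0.0 kcal/mol: within the allowance. This step is one of the 290 steps counted. On the same geometries the more reliable ωB97M-V/def2-TZVP gives this step a barrier of 31.4 kcal/mol.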